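`CO[B:6](OC)[CH2:3][C:9](C)=[O:1]`

B6-O1 is the bond to be made and B6-C3 the bond to be broken in `CO[B:6](OC)[CH2:3][C:9](C)=[O:1]>>CO[B:6](OC)[O:1][C:9](C)=[CH2:3]`. The step drawn here, read from left to right, is a 1,3-shift of boron from carbon to oxygen in an alpha-boryl ketone. The reactant is the dimethyl ester of a boronic acid: B6 carries two methoxy groups and the methylene carbon C3, and C3 is joined to C9, the carbonyl carbon of a methyl ketone whose carbonyl oxygen is O1. The product is a borate ester, in which B6 is bonded to three oxygens: those of the two methoxy groups and O1. O1 links B6 to C9, which bears a methyl group and is joined to C3, now a terminal methylene carbon of an alkene. C3-C9 rises to a double bond, and C9-O1 drops to a single bond. Reaction energies are differences between the reactant and the product, each at its lowest located minimum; one set of geometries, optimised at B3LYP-D3(BJ)/def2-SVP, serves both levels; all energies are electronic energies in the gas phase. From M06-2X/def2-TZVP to ωB97M-V/def2-TZVP this step's reaction energy goes from -13.7 kcal/mol to -10.2 kcal/mol: a shift of +3.5 kcal/mol. Over 68 counted steps of this class, the same change of level shifts the reaction energy by +2.8 kcal/mol in the median, by +2.5 kcal/mol to +3.6 kcal/mol in eight of ten; among those counted, this step lies inside that span. With a further step of this class in hand, add 2.8 kcal/mol to the value at M06-2X/def2-TZVP, and the result estimates its reaction energy at ωB97M-V/def2-TZVP, usually to within 0.8 kcal/mol, as far as that span reaches from the median; it is the shift's spread that the margin measures: how near either level comes to the true value is another matter. Applied to this step, the rule turns -13.7 kcal/mol into -10.9 kcal/mol (plus 2.8 kcal/mol); the value computed at ωB97M-V/def2-TZVP is -10.2 kcal/mol, a gap of 0.7 kcal/mol, inside the margin.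

How often such an estimate holds was counted on some computed cases of the class; for further cases it may hold less often.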